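`Cl[C:3]#[N+:9][O-:1].C=CC(=O)[CH:8]=[CH2:2]`

Two bonds have to be made, C3-C2 and O1-C8, to get across `Cl[C:3]#[N+:9][O-:1].C=CC(=O)[CH:8]=[CH2:2]>>C=CC(=O)[C@H:8]1[O:1][N:9]=[C:3](Cl)[CH2:2]1`. Nothing is cut off along the way: every atom of both starting materials ends up in the one product.

I read the two partners in turn. `[O-:1][N+:9]#[C:3]Cl` is a nitrile oxide, a short chain of chlorine, C3, N9 and O1, with a triple bond from C3 to N9, a formal plus on N9 and a formal minus on O1. Its two ends for new bonds are C3 and O1. The other partner, `C=CC(=O)[CH:8]=[CH2:2]`, is a ketone with a vinyl group on each side of the carbonyl. Only one of those vinyl groups takes part. In it, C8 is the carbon joined to the carbonyl and C2 is the terminal methylene. The second vinyl group rides along unchanged and is still on the carbonyl in the product.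

Now pair them off the way the drawing does. C3 goes to the terminal C2, and O1 goes to C8, the carbon next to the carbonyl. Walk round the product and the ring reads O1, N9, C3, C2, C8, back to O1: five atoms, closed by the two new bonds. C3, N9 and O1 bring three of those atoms, and C2 and C8 bring two. The chlorine stays on C3. The carbonyl stays on C8, which is a stereocentre in the product, drawn as one of its two hands. C2 ends as a ring methylene.

Now the multiple bonds. C2-C8 drops to a single bond. C3-N9, a triple bond as drawn in the starting material, is a double bond in the product. O1-N9 is drawn single on both sides of the arrow. The formal plus and minus are gone, and the product is drawn with no charges.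

At the transition state the reacting atoms form a ring of five atoms, and the ketone's carbonyl group is s-cis to the reacting double bond. How high is that saddle point?

Each number in a solvent rests on single points at the gas-phase geometries, in electronic energy at B3LYP-D3(BJ)/def2-SVP, and is set against the gas phase; the barrier is counted from the complex of the two partners; up to 0.5 kcal/mol counts as about the same. For this step the calculation gives a barrier of 6.9 kcal/mol in the gas phase. With the conductor-like model, acetonitrile lowers the barrier by 0.1 kcal/mol; toluene leaves it unchanged to the tenth of a kcal/mol: both count as about the same as in the gas phase. With SMD, acetonitrile lowers the barrier by 0.6 kcal/mol; toluene lowers it by 0.3 kcal/mol: the second counts as about the same as in the gas phase. The conductor-like model and SMD lie within 0.5 kcal/mol of each other in the barrier, for each solvent. By charge is meant the IAO charge. The labelled atoms are the chlorine-bearing carbon C3, N9 and O1 of the nitrile oxide and the vinyl carbons C8 and C2 of the ketone; at them C3-C2 and O1-C8 form, C2-C8 drops to a single bond, and C3-N9 passes from a triple to a double bond. At the transition state the labelled atoms bear 0.18 e less charge, signs aside, than at the reactant end of the path. In every 100 steps computed alike whose labelled atoms bear over 0.10 e less charge, signs aside, at the transition state, acetonitrile in the conductor-like model lowers the barrier in 31, raises it in 33 and leaves it about the same in 36: this step belongs to the 36 with about the same barrier; in SMD acetonitrile lowers this step's barrier.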